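Start with the bonds in `CC(=O)[C:5]1=[CH:9][C@@H:2](c2ccccc2)[N:7]=[N:3][CH2:8]1>>CC(=O)[C:5](/[CH:9]=[CH:2]\c1ccccc1)=[CH2:8].[N:7]#[N:3]`: C2-N7 and C8-N3 break. Look at the reactant, a six-membered ring that carries a phenyl group and an acetyl group. C2-C9 rises to a double bond. C5-C8 rises to a double bond too, and C9-C5 drops to a single bond. N3-N7 rises to a triple bond. What do you have at the end? You have two molecules, the diene `C=C(/C=C\c1ccccc1)C(C)=O` and dinitrogen, `N#N`.

As drawn, from left to right, this step is a retro-Diels-Alder loss of dinitrogen from a 3,6-dihydropyridazine to a diene.

Now the questions for today. How high is the climb to the saddle point? Is that one number or several? And what happens to it as you move from one kind of energy to the next?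

We need one convention before any number: unless something else is named, an energy here is an electronic energy at ωB97M-V/def2-TZVP on geometries from B3LYP-D3(BJ)/def2-SVP in the gas phase, and a barrier is counted from the reactant at its lowest located minimum. With that settled, what does the bare electronic energy say? The calculation finds a barrier in electronic energy above the reactant at its lowest located minimum at ωB97M-V/def2-TZVP//B3LYP-D3(BJ)/def2-SVP in the gas phase that comes to 12.0 kcal/mol.

Next, bring in the zero-point energy, and you have a barrier in electronic energy with zero-point energy above the reactant at its lowest located minimum at ωB97M-V/def2-TZVP//B3LYP-D3(BJ)/def2-SVP in the gas phase that comes to 10.4 kcal/mol. What about enthalpy? For this saddle point you get a barrier in enthalpy above the reactant at its lowest located minimum at ωB97M-V/def2-TZVP//B3LYP-D3(BJ)/def2-SVP in the gas phase that comes to 10.4 kcal/mol.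

The next quantity is the one that enters the rate of a step: the reversible work, per mole, of carrying the reactant up to the saddle point at constant temperature and pressure. Here you find a barrier in free energy (harmonic, 1 atm) above the reactant at its lowest located minimum at ωB97M-V/def2-TZVP//B3LYP-D3(BJ)/def2-SVP in the gas phase that comes to 10.8 kcal/mol. Looking at the geometry level alone, going from electronic energy to free energy (harmonic, 1 atm) at B3LYP-D3(BJ)/def2-SVP in the gas phase lowers the barrier, counted from the reactant at its lowest located minimum, by 1.3 kcal/mol.

What about the low modes? Treat them after Grimme, and the calculation arrives at a barrier in free energy (low modes after Grimme, 1 atm) above the reactant at its lowest located minimum at ωB97M-V/def2-TZVP//B3LYP-D3(BJ)/def2-SVP in the gas phase that comes to 10.5 kcal/mol.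

The standard state is the last thing on our list. Change it, and you have a barrier in free energy (harmonic, 1 M) above the reactant at its lowest located minimum at ωB97M-V/def2-TZVP//B3LYP-D3(BJ)/def2-SVP in the gas phase that comes to 10.8 kcal/mol. With the Grimme treatment as well, you have a barrier in free energy (low modes after Grimme, 1 M) above the reactant at its lowest located minimum at ωB97M-V/def2-TZVP//B3LYP-D3(BJ)/def2-SVP in the gas phase that comes to 10.5 kcal/mol.

Where does the step lead? The calculation shows a reaction energy in electronic energy between the minima at the two ends of the path at ωB97M-V/def2-TZVP//B3LYP-D3(BJ)/def2-SVP in the gas phase that comes to -37.2 kcal/mol. It also shows a reaction energy in electronic energy between the minima at the two ends of the path at B3LYP-D3(BJ)/def2-SVP in the gas phase that comes to -32.8 kcal/mol.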